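The question is how this step runs, bond by bond, and how high its barrier stands: `[O-][N+:3]([O-])=[C:6]1CCCC1.CCC[CH:5]=[O:4]>>CCC[C@@H:5]([C:6]1([N+:3](=O)[O-])CCCC1)[O-:4]`.

The first molecule holds a five-membered carbon ring. One carbon of that ring, C6, is double-bonded to N3, and N3 bears two oxygens, each drawn with a negative charge, while N3 itself is drawn with a positive charge. The other two neighbours of C6 are ring carbons. In the second molecule, C5 bears one hydrogen and a propyl chain and is double-bonded to O4. Partner A is `[O-][N+:3]([O-])=[C:6]1CCCC1`, which bears N3 and C6, and partner B is `CCC[CH:5]=[O:4]`, which bears O4 and C5. The step drawn here, read from left to right, is an addition of a nitronate to an aldehyde, the carbon-carbon step of the Henry reaction.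

Comparing the two sides of the drawing gives the bond changes. The one new bond is C6-C5. C6-N3 drops to a single bond, one of the bonds from N3 to oxygen rises to a double bond, and C5-O4 drops to a single bond, with a negative charge on O4 in the product. No bond breaks as drawn. C6 ends up bonded to N3, C5 and its two ring carbons.

How long is the new bond at the top of the path? The optimised structure has a C6-C5 distance of 1.92 Å at the transition state, set beside a C6-C5 distance of 1.66 Å at the product end of the path.

By bond order is meant the Wiberg bond order in the IAO basis, by charge the IAO charge, at B3LYP-D3(BJ)/ma-def2-SVP (with p functions on hydrogen). How far has each of the three bonds C6-C5, C6-N3 and C5-O4 come at that point? The saddle point carries a bond order of 0.53 for C6-C5 at the transition state, a bond order of 1.10 for C6-N3 and a bond order of 1.39 for C5-O4. C6-C5 has covered 65% of the way to its product bond order, and the saddle point is late.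

Which partner gives electrons to the other? Partner A has given up 0.50 e of charge at the transition state, and partner B has taken up 0.50 e of charge at the transition state. The frontier orbitals point the same way: the gap from the HOMO of partner A to the LUMO of partner B at B3LYP-D3(BJ)/ma-def2-SVP (with p functions on hydrogen), 3.8 eV, is smaller than the gap from the HOMO of partner B to the LUMO of partner A at B3LYP-D3(BJ)/ma-def2-SVP (with p functions on hydrogen), 7.7 eV. What of the two carbons that are joining? The calculation has C5 with a charge of 0.29 e at the reactant end of the path and C5 with a charge of 0.20 e at the transition state. For the other carbon, it has C6 with a charge of -0.01 e at the reactant end of the path and C6 with a charge of 0.01 e at the transition state.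

The remaining questions concern energy. For these, here the level is ωB97M-V/def2-TZVP//B3LYP-D3(BJ)/ma-def2-SVP (with p functions on hydrogen) in a conductor-like polarizable continuum model of dimethyl sulfoxide, energies are told in electronic energy and a barrier is measured from the separated molecules, save where something else is named; the geometries were optimised in that medium too.

What does it cost to bend each partner into its shape at the saddle point? The electronic distortion energy of partner A at B3LYP-D3(BJ)/ma-def2-SVP (with p functions on hydrogen) in a conductor-like polarizable continuum model of dimethyl sulfoxide, 12.1 kcal/mol, is smaller than that of partner B, 18.8 kcal/mol. How does that cost compare with what the partners get back from each other? The 12.1 kcal/mol of electronic energy to distort partner A, the 18.8 kcal/mol of electronic energy to distort partner B and the electronic interaction energy of -25.6 kcal/mol between them add up to the barrier of 5.3 kcal/mol in electronic energy above the separated molecules at B3LYP-D3(BJ)/ma-def2-SVP (with p functions on hydrogen) in a conductor-like polarizable continuum model of dimethyl sulfoxide.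

How high is the barrier, then, at the level named for this answer? The calculation gives a 4.7 kcal/mol barrier at ωB97M-V/def2-TZVP//B3LYP-D3(BJ)/ma-def2-SVP (with p functions on hydrogen) in a conductor-like polarizable continuum model of dimethyl sulfoxide, in electronic energy, above the separated molecules.

Where does the step end? It ends with a -2.3 kcal/mol reaction energy at ωB97M-V/def2-TZVP//B3LYP-D3(BJ)/ma-def2-SVP (with p functions on hydrogen) in a conductor-like polarizable continuum model of dimethyl sulfoxide, in electronic energy, between the separate, relaxed molecules of the two sides.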